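`C[C:9]#[N+:6][S-:7].COC[CH:2]=[C:1](C)C>>COC[C@@H:2]1[C:9](C)=[N:6][S:7][C:1]1(C)C`

`[CH:9]#[N+:6][S-:7].COC[CH:2]=[C:1](C)C>>COC[C@H:2]1[CH:9]=[N:6][S:7][C:1]1(C)C`

Read from left to right, both reactions drawn here are of one class: each is a 1,3-dipolar cycloaddition of a nitrile sulfide to an alkene.

The single change between the two structures is the group on C9: a methyl group in the methyl member, a hydrogen atom in the hydrogen member. C9 is itself a reacting atom, and the changed group sits directly on an atom that gains a bond. In both members the nitrile sulfide is a chain of C9, N6 and S7, with a formal positive charge on N6 and a formal negative charge on S7. The alkene is the same molecule in both reactions: an ether with a methoxymethyl group on C2 and two methyl groups on C1. Two bonds form, C9-C2 and S7-C1, and none is drawn as breaking. C9-N6 is drawn as a triple bond in the nitrile sulfide and as a double bond in the product, while C2-C1 drops to a single bond. Each product is a five-membered ring of C9, N6, S7, C1 and C2, in which sulfur is bonded to nitrogen. C1 bears the two methyl groups, C2 bears the methoxymethyl group and is a drawn stereocentre, and C9 keeps the varied group.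

Both members' barriers are counted from the separated molecules; the level and the medium stay the same throughout: B3LYP-D3(BJ)/def2-SVP, in the gas phase; the geometries come from B3LYP-D3(BJ)/def2-SVP for both kinds of energy, the harmonic frequencies from the same level; no lower barrier is named where the two lie within 1.0 kcal/mol; the free energies are for 298.15 K, each molecule taken as an ideal gas at 1 atm; two freely moving molecules have become one body at the saddle point, which trades translation and rotation for vibration, and the free energy counts this trade where the electronic energy does not.

In electronic energy one finds a barrier of 4.7 kcal/mol for the methyl member and of 3.4 kcal/mol for the hydrogen member: the hydrogen member has the lower one, by 1.3 kcal/mol.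

The methyl member comes to a barrier of 17.9 kcal/mol in free energy, the hydrogen member to one of 16.0 kcal/mol, a gap of 1.9 kcal/mol with the hydrogen member as the lower.

The barriers move by +13.2 kcal/mol for the methyl member and by +12.6 kcal/mol for the hydrogen member between electronic energy and free energy; taken as the hydrogen member's barrier less the methyl member's, the gap is -1.3 kcal/mol in electronic energy and -1.9 kcal/mol in free energy, a move of 0.6 kcal/mol.

For the 522 pairs counted in this class, which 364 reactions make up, the same change of the kind of energy moves a barrier by 13.0 kcal/mol in the median and a pair's gap by 0.5 kcal/mol, sizes without sign; eight of ten gaps move by 1.0 kcal/mol or less; where the gap is called in electronic energy, in 284 pairs, the order holds in free energy in 229, turns in 1 and is too close to call in 54; this pair is among those counted.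

Should a further pair of this class come up, take the gap in electronic energy as the estimate of the gap in free energy, usually to within 1.0 kcal/mol; a single barrier is another matter: its median move, 13.0 kcal/mol, is at least twice the gap's, 0.5 kcal/mol; how true the harmonic treatment is lies outside these numbers.

For this pair the gap's move is 0.6 kcal/mol: within the 1.0 kcal/mol of eight in ten; the pair's order holds: the hydrogen member has the lower barrier in electronic energy and in free energy.

How often such an estimate holds was counted on some computed cases of the class; for further cases it may hold less often.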